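`CC[n:3]1[n:9][c:5](-c2ccncc2)[o:1][c:2]1=O`

An ethyl group sits on N3 and a pyridine ring, joined through the carbon opposite its nitrogen, sits on C5 in the step as drawn: `CC[n:3]1[n:9][c:5](-c2ccncc2)[o:1][c:2]1=O>>CC[N-:3][N+:9]#[C:5]c1ccncc1.O=[C:2]=[O:1]`. The step drawn here, read from left to right, is a loss of carbon dioxide from a 1,3,4-oxadiazol-2(3H)-one to a nitrile imine.

The left side is one molecule, built on a five-membered ring that runs N3, N9, C5, O1, C2 and back to N3. C2 is the carbonyl carbon of the ring: it carries an exocyclic oxygen and is bonded to N3 and O1. C5 is bonded to N9 and O1, and N9 is bonded to N3. The right side holds two separate molecules. One is carbon dioxide, made of C2, O1 and the carbonyl oxygen. The other is an open chain: the ethyl group on N3, then N9, then C5, then the pyridine ring. Two bonds break, C5-O1 and N3-C2, and these two cuts open the ring at two places. No new bond joins atoms that were apart on the left side. C2-O1 rises to a double bond, so C2 has a double bond to each of its oxygens. C5-N9 is drawn as a triple bond on the right side. N3 bears a formal negative charge and N9 a formal positive charge; the left side carries no formal charges.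

The geometries come from B3LYP-D3(BJ)/def2-SVP and stay the same at both levels; a reaction energy is the difference between the separate, relaxed molecules of the two sides; the energies are electronic, in the gas phase. From B3LYP/def2-SVP to B3LYP-D3(BJ)/def2-SVP this step's reaction energy goes from 44.8 kcal/mol to 49.5 kcal/mol: a shift of +4.7 kcal/mol. Within the class, over 111 counted steps, the shift has its median at +4.6 kcal/mol; +3.9 kcal/mol to +5.1 kcal/mol holds eight of ten; this step, one of those counted, lies inside that span. On a further step of the class, the estimate of the reaction energy at B3LYP-D3(BJ)/def2-SVP is the value at B3LYP/def2-SVP plus 4.6 kcal/mol; 0.7 kcal/mol is the margin, as far as that span reaches from the median; that margin is on the change of level alone. For this step the rule yields 44.8 kcal/mol plus 4.6 kcal/mol, that is 49.4 kcal/mol; the calculation at B3LYP-D3(BJ)/def2-SVP has 49.5 kcal/mol, a gap of 0.1 kcal/mol, inside the margin; the rule aside, 4.7 kcal/mol separates the value at B3LYP/def2-SVP from the value at B3LYP-D3(BJ)/def2-SVP.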